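Put this reaction on the board and look at it with me: `c1(Cl)cnc2O[C@@H](CC[N:4]3CCCC3)CN(C(=S)c2c1)C.[CH3:6][Cl:5]>>C(C[C@H]1CN(C)C(c2c(O1)ncc(c2)Cl)=S)[N+:4]1(CCCC1)[CH3:6].[Cl-:5]`. The forecaster thought that two neutral molecules would give an ion pair and that charge would have to separate. Which bonds change? N4-C6 forms and C6-Cl5 breaks. What happens here is a halide displacement at carbon by a tertiary amine.

How high should the barrier be? The forecaster reasoned that N4 would be a good nucleophile with an exposed lone pair and that the methyl carbon C6 would be open to attack. It reasoned that the two methylene groups of the side chain would keep the nitrogen at a distance from the inductive effect of the heteroaromatic core. The forecaster argued that a tertiary amine would bear positive charge far better than the simplest amine and that this would bring the barrier down considerably. The forecaster assumed that the large substrate would be polarisable and that its weak contacts would ease the departure of chloride. The forecaster concluded that attraction between the two molecules would bring the barrier down further.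

And what about the lengths? The forecaster pictured a transition state with a long carbon-chlorine bond, and it reasoned that the need to separate charge would stretch that bond. It judged that the forming N4-C6 bond would stay clearly longer than the finished bond in the product. It reasoned that a good nucleophile would make this bond slightly longer than a weaker amine would.

Now turn to the calculation. A neural network potential named OrbMol v2 provided both geometries and energies. Gas-phase electronic energy is meant, counted from the isolated molecules, if nothing else is said. How high is the climb? The computation returns a barrier that comes to 21.9 kcal/mol. The blind forecast of 21.0 kcal/mol for the barrier proved 0.9 kcal/mol too low. The barrier is that of one starting conformer.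

Next, look at the two molecules. GFN2-xTB provided charges and Wiberg bond orders. The substrate has given up charge at the saddle point, and the chloromethane has taken up charge at the saddle point. What do the changing bonds look like there? The computed structure shows N4-C6 with a bond order of 0.42 at the saddle point and C6-Cl5 with a bond order of 0.49.

And the forming bond? Set an N4-C6 distance of 1.50 Å at the end of the path beside an N4-C6 length of 1.95 Å at the saddle point. The guess of 1.97 Å for N4-C6 turned out 0.02 Å too long.

And the bond that breaks? Here the computed geometries have C6-Cl5 measuring 1.79 Å at the start of the path and a C6-Cl5 distance of 2.34 Å at the saddle point. The forecast of 2.40 Å for C6-Cl5 lay 0.06 Å too long. The potential approximates ωB97M-V in def2-TZVPD.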